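The ring of atoms in which the bonds change is read from the reaction as drawn: `CC(=O)[C:7](C)=[N+:9]=[N-:8].C[C:5](C)=[S:6]>>CC(=O)[C@@:7]1(C)[N:9]=[N:8][C:5](C)(C)[S:6]1`.

The step drawn here, read from left to right, is a 1,3-dipolar cycloaddition of a diazo compound to a thiocarbonyl group.

Which atoms make up that ring? At the saddle point the reacting atoms form a ring of five: C7, N9 and N8 from the diazo compound, C5 and S6 from the thiocarbonyl compound.

What sits at these atoms in the two molecules? In the diazo compound `CC(=O)[C:7](C)=[N+:9]=[N-:8]`, C7 bears a methyl group and an acetyl group and is double-bonded to N9, which carries the formal positive charge; the terminal N8 carries the formal negative charge. In the thiocarbonyl compound `C[C:5](C)=[S:6]`, C5 bears two methyl groups and is double-bonded to S6. At the saddle point the carbonyl group on C7 is s-cis: its oxygen stands on the same side of its bond to C7 as the double bond C7-N9.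

Which bonds change? Two bonds form, C7-S6 and N8-C5. C7-N9 drops to a single bond, and S6-C5 drops to a single bond.

What is new in the product `CC(=O)[C@@:7]1(C)[N:9]=[N:8][C:5](C)(C)[S:6]1`? The formal charges are gone, C7 now bears S6 beside its acetyl and methyl groups, and C5 now bears N8 beside its two methyl groups.

In this class two molecules meet at the saddle point; its barriers here are measured from the separated molecules, at B3LYP-D3(BJ)/def2-SVP, on that level's own geometries and harmonic frequencies, each gas ideal at 1 atm, 298.15 K. From electronic to Gibbs free energy a barrier adds three changes: zero-point energy, thermal enthalpy, and entropy times minus the temperature. In free energy the barrier of this step reads 19.9 kcal/mol, in electronic energy 4.8 kcal/mol: they differ by the correction, +15.1 kcal/mol. Taken alone the entropy term amounts to +14.5 kcal/mol; joining two freely moving molecules into one unit at the saddle point trades translation and rotation for vibration. Four in five corrections among 47 counted steps of this class fall between +13.3 kcal/mol and +15.0 kcal/mol; the median is +14.4 kcal/mol; the step told here lies over that range. On a further step of the class add 14.4 kcal/mol to the electronic barrier and keep a margin of 1.1 kcal/mol: that held in at least four of five counted steps. The rule's answer for this step is 19.2 kcal/mol, the calculated barrier 19.9 kcal/mol; they part by 0.7 kcal/mol: inside the margin; the margin is the greater distance from the median to an end of the range, so a step past the end nearer the median may still fall inside it.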